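The trimethylsilyl member: `[N-:2]=[N+:3]=[O:7].C[Si](C)(C)[C:6](C)=[CH2:1]>>C[Si](C)(C)[C@@:6]1(C)[O:7][N:3]=[N:2][CH2:1]1`

The acetyl member: `[N-:2]=[N+:3]=[O:7].CC(=O)[C:6](C)=[CH2:1]>>CC(=O)[C@@:6]1(C)[O:7][N:3]=[N:2][CH2:1]1`

The pair shown is made of two reactions of a single class: each time, from left to right as drawn, a 1,3-dipolar cycloaddition of nitrous oxide to an alkene.

One group is exchanged between the two reactions: where the trimethylsilyl member has a trimethylsilyl group, the acetyl member has an acetyl group. On the left-hand side of each reaction stand two separate molecules, nitrous oxide and an alkene. Nitrous oxide is the chain N2, N3, O7, with formal charges on N2 and N3. The alkene has a methylene end, C1, double-bonded to C6, and C6 also carries a methyl group and the exchanged group. On the right-hand side stands one molecule, a ring of five atoms running C6, O7, N3, N2, C1 and back to C6, and it has no formal charges. Two bonds are new there: O7-C6 forms and N2-C1 forms. C6-C1 drops to a single bond, and O7-N3 drops to a single bond. The exchanged group stands on C6 on both sides, directly on an atom whose bonds change. Silicon is the atom joined to C6 in the trimethylsilyl member, and the carbonyl carbon is the atom joined to C6 in the acetyl member.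

The four numbers rest on the structures optimised at B3LYP-D3(BJ)/def2-SVP, on which the harmonic frequencies are computed at the same level; what is compared throughout is the reaction energy at B3LYP-D3(BJ)/def2-SVP in the gas phase; lower means further towards the negative; at 1.0 kcal/mol or less apart, two reaction energies are too close to call; a reaction energy is, for both members, the difference between the separate, relaxed molecules of the two sides, left-hand side subtracted from right-hand side; free energy is meant at 298.15 K, with each molecule as an ideal gas at 1 atm; a product that is one molecule has less free motion than the two reactants had, and only the free energy counts that loss of entropy.

The trimethylsilyl member's reaction energy in electronic energy amounts to -8.2 kcal/mol, the acetyl member's to -6.3 kcal/mol; the difference comes to 1.9 kcal/mol, and the lower value belongs to the trimethylsilyl member.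

In free energy, 6.0 kcal/mol is computed as the reaction energy of the trimethylsilyl member, 7.4 kcal/mol as that of the acetyl member; the difference comes to 1.4 kcal/mol, and the lower value belongs to the trimethylsilyl member.

The difference, the acetyl member's reaction energy less the trimethylsilyl member's, is what a formal exchange would cost or give: the acetyl member's reaction forwards together with the trimethylsilyl member's backwards.

The trimethylsilyl member's reaction energy shifts by +14.2 kcal/mol between electronic energy and free energy; the acetyl member's shifts by +13.7 kcal/mol: the difference goes from +1.9 kcal/mol to +1.4 kcal/mol, a change of 0.5 kcal/mol.

The count for this class covers 242 pairs built from 211 reactions: the median sizes are 14.5 kcal/mol for the shift of a reaction energy and 0.4 kcal/mol for the change of a difference; in eight pairs out of ten the change stays at 0.9 kcal/mol or less; ranking is possible in electronic energy for 177 pairs: in free energy the ranking comes out the same in 162, opposite in none, too close to call in 15; this pair is one of the pairs counted for the class.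

If a further pair from the class is to be judged, carry the difference in electronic energy over unchanged; eight times out of ten the difference in free energy lies within 0.9 kcal/mol of that; the lower member stays the lower in 162 of 177 pairs that can be ranked; a difference changes by 0.4 kcal/mol in the median, a reaction energy on its own shifts by 14.5 kcal/mol: at least twice as much; the counts compare one setting with the other and give no verdict on the harmonic treatment.

In this pair the difference changes by 0.5 kcal/mol, within the rule's 0.9 kcal/mol; in electronic energy as in free energy, the lower reaction energy belongs to the trimethylsilyl member.

How often such an estimate holds was counted on some computed cases of the class; for further cases it may hold less often.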